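What barrier do the levels of theory give for the step `CC(=O)[C@@H:7]1[C:4](=O)[O:6][C:3]1=C(C)C>>CC(=O)[CH:7]=[C:3]=C(C)C.O=[C:4]=[O:6]`, and how far does each differ from the level at which the geometry was found?

No bond has to be made between atoms that were apart; two have to break, C7-C4 and O6-C3. The reactant `CC(=O)[C@@H:7]1[C:4](=O)[O:6][C:3]1=C(C)C` holds a four-membered ring of C7, C4, O6 and C3. C7 carries the acetyl group and one hydrogen, C4 is the ring's carbonyl carbon, and C3 has an exocyclic double bond to the carbon with the two methyl groups. C4, O6 and the carbonyl oxygen on C4 make up `O=[C:4]=[O:6]`, while C7 and C3 remain in `CC(=O)[CH:7]=[C:3]=C(C)C`. C7-C3 rises to a double bond, and C4-O6 rises to a double bond as well. As drawn, from left to right, this step is a loss of carbon dioxide from a 4-alkylidene beta-lactone to an allene.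

At the saddle point of this step, the acetyl carbonyl group is s-cis to the forming C7-C3 double bond. The saddle point and the minima on both sides were optimised at B3LYP-D3(BJ)/def2-SVP in the gas phase, and every other level here is a single point on those geometries. How high is the saddle point at each level? Where do the separated products come out? By how much does each single-point barrier differ from the barrier at the geometry's own level?

Energies are given in electronic energy at B3LYP-D3(BJ)/def2-SVP in the gas phase, unless something else is named, and a barrier is counted from the reactant at its lowest located minimum. For the geometry's own level, the calculation gives a barrier of 40.4 kcal/mol in electronic energy above the reactant at its lowest located minimum at B3LYP-D3(BJ)/def2-SVP in the gas phase. The single points begin with a barrier of 45.7 kcal/mol in electronic energy above the reactant at its lowest located minimum at PBE0-D3(BJ)/def2-SVP//B3LYP-D3(BJ)/def2-SVP in the gas phase. Next stands a barrier of 44.1 kcal/mol in electronic energy above the reactant at its lowest located minimum at M06-2X/6-311+G(d,p)//B3LYP-D3(BJ)/def2-SVP in the gas phase. Beside it, on the other basis set, stands a barrier of 45.0 kcal/mol in electronic energy above the reactant at its lowest located minimum at M06-2X/def2-TZVP//B3LYP-D3(BJ)/def2-SVP in the gas phase. The series continues with a barrier of 43.2 kcal/mol in electronic energy above the reactant at its lowest located minimum at ωB97X-D/6-311+G(d,p)//B3LYP-D3(BJ)/def2-SVP in the gas phase. It closes with a barrier of 43.9 kcal/mol in electronic energy above the reactant at its lowest located minimum at ωB97M-V/def2-TZVP//B3LYP-D3(BJ)/def2-SVP in the gas phase.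

Now the two ends of the step: where do the products come out against the reactant? The geometry's own level has a -2.5 kcal/mol reaction energy in electronic energy between the separate, relaxed molecules of the two sides at B3LYP-D3(BJ)/def2-SVP in the gas phase. The single points bring a 4.7 kcal/mol reaction energy in electronic energy between the separate, relaxed molecules of the two sides at PBE0-D3(BJ)/def2-SVP//B3LYP-D3(BJ)/def2-SVP in the gas phase, then a -4.6 kcal/mol reaction energy in electronic energy between the separate, relaxed molecules of the two sides at M06-2X/6-311+G(d,p)//B3LYP-D3(BJ)/def2-SVP in the gas phase. Next are a -4.6 kcal/mol reaction energy in electronic energy between the separate, relaxed molecules of the two sides at M06-2X/def2-TZVP//B3LYP-D3(BJ)/def2-SVP in the gas phase and a -4.7 kcal/mol reaction energy in electronic energy between the separate, relaxed molecules of the two sides at ωB97X-D/6-311+G(d,p)//B3LYP-D3(BJ)/def2-SVP in the gas phase. The series closes with a -2.7 kcal/mol reaction energy in electronic energy between the separate, relaxed molecules of the two sides at ωB97M-V/def2-TZVP//B3LYP-D3(BJ)/def2-SVP in the gas phase.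

Back to the barrier: how far does each single point stand from the geometry's own level? Taking the levels in the same order, going from B3LYP-D3(BJ)/def2-SVP to PBE0-D3(BJ)/def2-SVP//B3LYP-D3(BJ)/def2-SVP, in electronic energy in the gas phase, raises the barrier, counted from the reactant at its lowest located minimum, by 5.3 kcal/mol. Next, going from B3LYP-D3(BJ)/def2-SVP to M06-2X/6-311+G(d,p)//B3LYP-D3(BJ)/def2-SVP, in electronic energy in the gas phase, raises the barrier, counted from the reactant at its lowest located minimum, by 3.7 kcal/mol. With the other basis set, going from B3LYP-D3(BJ)/def2-SVP to M06-2X/def2-TZVP//B3LYP-D3(BJ)/def2-SVP, in electronic energy in the gas phase, raises the barrier, counted from the reactant at its lowest located minimum, by 4.6 kcal/mol. Then, going from B3LYP-D3(BJ)/def2-SVP to ωB97X-D/6-311+G(d,p)//B3LYP-D3(BJ)/def2-SVP, in electronic energy in the gas phase, raises the barrier, counted from the reactant at its lowest located minimum, by 2.8 kcal/mol. Finally, going from B3LYP-D3(BJ)/def2-SVP to ωB97M-V/def2-TZVP//B3LYP-D3(BJ)/def2-SVP, in electronic energy in the gas phase, raises the barrier, counted from the reactant at its lowest located minimum, by 3.5 kcal/mol.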